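What does each molecule of `O=[C:7]=[CH:6]Br.C1CC1[CH:8]=[O:5]>>O=[C:7]1[C@@H:6](Br)[C@H:8](C2CC2)[O:5]1` bring to the step, and which bonds differ between its two sides? Bromine and hydrogen sit on C6, and C6 is doubly bonded to C7, the central carbon of the ketene, which also bears a terminal oxygen. A cyclopropyl group and hydrogen sit on C8, the aldehyde carbon, and C8 is doubly bonded to O5. As drawn, from left to right, this step is a [2+2] cycloaddition of a ketene with a carbonyl compound to a beta-lactone. The left side holds two molecules: bromoketene, `O=[C:7]=[CH:6]Br`, and cyclopropanecarbaldehyde, `[O:5]=[CH:8]C1CC1`. The right side holds one molecule, the beta-lactone `O=[C:7]1[O:5][C@@H:8](C2CC2)[C@@H:6]1Br`, whose lactone ring is four-membered. The two new bonds are C6-C8 and C7-O5. C6-C7 drops to a single bond, and C8-O5 drops to a single bond. C7 is now the carbonyl carbon of the lactone. C6 and C8 are drawn as stereocentres. Only the level of the energy changes: the geometries are those of B3LYP-D3(BJ)/def2-SVP; reaction energies are differences between the separate, relaxed molecules of the two sides; the energies are electronic, in the gas phase. From B3LYP/def2-SVP to B3LYP-D3(BJ)/def2-SVP this step's reaction energy goes from -28.2 kcal/mol to -33.3 kcal/mol; the shift is -5.1 kcal/mol. Within the class, over 383 counted steps, shifts run from -7.2 kcal/mol to -4.3 kcal/mol in eight cases of ten, with a median of -5.6 kcal/mol; this step, one of those counted, lies inside that span. As to a further step of the class, its reaction energy at B3LYP/def2-SVP less 5.6 kcal/mol stands for the one at B3LYP-D3(BJ)/def2-SVP, give or take 1.6 kcal/mol, that span's farthest reach from its median; such a margin covers the move from one level to the other and says nothing of the error left at the second. Worked on this step, -28.2 kcal/mol less 5.6 kcal/mol makes -33.8 kcal/mol, where B3LYP-D3(BJ)/def2-SVP gives -33.3 kcal/mol, a gap of 0.5 kcal/mol, inside the margin.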